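On the left of `C[C:3](=[O:8])[CH:1]=[C:4]=[O:6].CCOC[CH:9]=[O:10]>>CCOC[C@H:9]1[O:8][C:3](C)=[CH:1][C:4](=[O:6])[O:10]1`, a methyl group and O8 sit on C3, one hydrogen sits on C1, and O6 sits on C4. On the other partner, C9 bears one hydrogen and an ethoxymethyl group.

As drawn, from left to right, this step is a [4+2] cycloaddition of an alpha-oxoketene with a carbonyl compound to a 1,3-dioxin-4-one.

What are the two molecules on the left? The alpha-oxoketene `C[C:3](=[O:8])[CH:1]=[C:4]=[O:6]` has C4 as its ketene carbon, double-bonded to both C1 and O6, and C3 as a ketone carbon joined to C1, with O8 as its carbonyl oxygen. The aldehyde `CCOC[CH:9]=[O:10]` has C9 as its carbonyl carbon and O10 as its carbonyl oxygen.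

What stands on the right? The product `CCOC[C@@H:9]1[O:10][C:4](=[O:6])[CH:1]=[C:3](C)[O:8]1` is one molecule holding a six-membered ring with two oxygen atoms. Its ring runs O8, C3, C1, C4, O10, C9 and back to O8.

Which bonds are new, and which are gone? Two bonds form: O8-C9 and C4-O10. No bond breaks outright. C9-O10, O8-C3 and C1-C4 each drop to a single bond, and C3-C1 rises to a double bond.

What do the reacting atoms carry on the product side? C9 now bears both ring oxygens, O8 and O10. C4 bears O10 in the ring and O6 as a carbonyl oxygen.

Electronic energies in the gas phase are used throughout; reaction energies are differences between the separate, relaxed molecules of the two sides; one set of geometries, optimised at B3LYP-D3(BJ)/def2-SVP, serves both levels.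

For this step the calculation gives a reaction energy of -35.0 kcal/mol at M06-2X/def2-TZVP and of -33.0 kcal/mol at ωB97M-V/def2-TZVP: the reaction energy shifts by +2.0 kcal/mol.

In this class, with 473 steps counted, the median shift is +1.9 kcal/mol, with eight of ten between +1.2 kcal/mol and +2.5 kcal/mol; this step, one of those counted, lies inside that span.

On a further step of the class, the class's rule gives that step's reaction energy at ωB97M-V/def2-TZVP as the one at M06-2X/def2-TZVP plus 1.9 kcal/mol, allowing 0.7 kcal/mol, as far as that span reaches from the median; that margin is on the change of level alone.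

This step by the rule: -35.0 kcal/mol plus 1.9 kcal/mol comes to -33.1 kcal/mol; at ωB97M-V/def2-TZVP the calculation gives -33.0 kcal/mol; the two values lie 0.1 kcal/mol apart, inside the margin.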